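Put four different groups in turn on the same carbon of a terminal alkyne, let each alkyne meet the same azide: how much does the barrier move, and what else moves from member to member?

Start with a drawing you can read for yourself, the 3-furyl member: `CC(C)[N:7]=[N+:6]=[N-:2].c1cc([C:1]#[CH:8])co1>>CC(C)[n:7]1[n:6][n:2][c:1](-c2ccoc2)[cH:8]1`. What do you see in the azide `CC(C)[N:7]=[N+:6]=[N-:2]`? A chain of three nitrogens. N7 carries the alkyl group, N6 in the middle bears the positive formal charge, and N2 at the other end bears the negative one. And in the alkyne `[CH:8]#[C:1]c1ccoc1`? C8 carries the hydrogen, and C1 carries the ring. Two bonds form, N7-C8 and N2-C1, and no bond breaks as drawn. At the transition state the reacting atoms N7, N6, N2, C1 and C8 form a ring of five atoms, and that ring is still there in the product `CC(C)[n:7]1[cH:8][c:1](-c2ccoc2)[n:2][n:6]1`. Notice the orientation in the drawing: N7, with its alkyl group, joins the carbon that bears the hydrogen, and the group on C1 ends up next to N2. All four members share these bonds, this ring and this orientation.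

So what differs? The group on C1, and nothing else. Here are the other three alkynes: `[CH:8]#[C:1]c1ncco1` for the oxazol-2-yl member, `[CH:8]#[C:1]c1ccco1` for the 2-furyl member and `[CH:8]#[C:1]C1OCCO1` for the 1,3-dioxolan-2-yl member. Each of the four groups is a ring of five atoms. Now look at the ring atom bonded directly to C1, the atom where the group touches the reacting ring. In the 3-furyl member it is a carbon with two carbon neighbours in its ring. In the 2-furyl member it is a carbon bonded to the ring oxygen. In the oxazol-2-yl member it is a carbon between the ring oxygen and the ring nitrogen. In the 1,3-dioxolan-2-yl member it is a carbon between two ring oxygens, and it also bears a hydrogen.

You can sort the members in two ways. By the ring as drawn, the two furyl groups and the oxazol-2-yl group each have two double bonds, and the 1,3-dioxolan-2-yl group has none. By the neighbours of the attached carbon, the count of ring atoms other than carbon runs none, one, two and two across the order just given. Does either grouping show up in the barrier? Does moving the point of attachment around the furan ring matter?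

Now the energies, with one convention for all of them: unless the sentence names something else, read every energy as electronic energy at ωB97M-V/def2-TZVP on geometries from B3LYP-D3(BJ)/def2-SVP in the gas phase and every barrier as measured from the complex of the two partners. How high is the climb? Set the 3-furyl group beside the oxazol-2-yl group, and the barrier in electronic energy above the complex of the two partners at ωB97M-V/def2-TZVP//B3LYP-D3(BJ)/def2-SVP in the gas phase for the 3-furyl member, 22.9 kcal/mol, and that for the oxazol-2-yl member, 22.5 kcal/mol, are about the same. Turn to the other two members, and the barrier in electronic energy above the complex of the two partners at ωB97M-V/def2-TZVP//B3LYP-D3(BJ)/def2-SVP in the gas phase for the 2-furyl member, 21.6 kcal/mol, is lower than that for the 1,3-dioxolan-2-yl member, 22.7 kcal/mol. How wide is the whole spread? You are looking at a range of 1.3 kcal/mol between the lowest and the highest value of the barrier in electronic energy above the complex of the two partners at ωB97M-V/def2-TZVP//B3LYP-D3(BJ)/def2-SVP in the gas phase in the series.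

Which other quantity changes from one member to the next? Take one at a time. Does the overall energy of the step vary as well? In rising order of the reaction energy in electronic energy between the minima at the two ends of the path at ωB97M-V/def2-TZVP//B3LYP-D3(BJ)/def2-SVP in the gas phase: the oxazol-2-yl member, -74.8 kcal/mol; the 1,3-dioxolan-2-yl member, -73.3 kcal/mol, and the 2-furyl member, -73.3 kcal/mol, about the same; the 3-furyl member, -71.4 kcal/mol.

Next, look at the transition state itself, one new bond at a time. What about N7-C8? In rising order of the length of N7-C8 at the transition state: the oxazol-2-yl member, 2.11 Å, and the 2-furyl member, 2.13 Å, and the 3-furyl member, 2.14 Å, about the same; the 1,3-dioxolan-2-yl member, 2.18 Å. And the other new bond? The optimised structures have N2-C1 at 2.26 Å at the transition state of the 3-furyl member and N2-C1 at 2.31 Å at the transition state of the oxazol-2-yl member. The remaining two members have N2-C1 at 2.29 Å at the transition state of the 2-furyl member and N2-C1 at 2.20 Å at the transition state of the 1,3-dioxolan-2-yl member.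

Lengths are one yardstick, and progress is another. For progress, by bond order is meant the Wiberg bond order in the IAO basis, at B3LYP-D3(BJ)/def2-SVP. How far have the new bonds come? The two forming bonds have made 22% of their change in bond order on average at the transition state of the 3-furyl member, and the two forming bonds have made 21% of their change in bond order on average at the transition state of the oxazol-2-yl member. Likewise, the two forming bonds have made 21% of their change in bond order on average at the transition state of the 2-furyl member, and the two forming bonds have made 22% of their change in bond order on average at the transition state of the 1,3-dioxolan-2-yl member.

How evenly do the two bonds change? You find a synchronicity of 0.94 at the transition state of the 3-furyl member and a synchronicity of 0.88 at the transition state of the oxazol-2-yl member. The other two members have a synchronicity of 0.91 at the transition state of the 2-furyl member and a synchronicity of 0.97 at the transition state of the 1,3-dioxolan-2-yl member. Bond by bond, at the transition state of the 2-furyl member, N7-C8 and N2-C1 are about equally far along, and at the transition state of the 3-furyl member, N7-C8 and N2-C1 are about equally far along. N7-C8 and N2-C1 are about equally far along at the transition state of the 1,3-dioxolan-2-yl member.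

Where on the path do these saddle points stand? The transition state is early in all four members.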